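In `C[C:9](=[S:5])c1ccc(OC(F)(F)F)cc1`, the thiocarbonyl carbon C9 carries a methyl group and a benzene ring with a trifluoromethoxy group para to C9, and its double bond runs to S5, which bears nothing else. In `[cH:3]1[cH:4][cH:2]o[cH:6]1`, C2 and C6 each carry one hydrogen and stand next to the ring oxygen, while C4 and C3 lie between them. The ring carries no substituent, and C2 and C6 are equivalent as drawn. The reaction as drawn is `o1[cH:2][cH:4][cH:3][cH:6]1.C[C:9](c1ccc(OC(F)(F)F)cc1)=[S:5]>>C[C@:9]1(c2ccc(OC(F)(F)F)cc2)[C@@H:2]2O[C@@H:6]([CH:3]=[CH:4]2)[S:5]1`. As drawn, from left to right, this step is a hetero-Diels-Alder reaction of a diene with a thiocarbonyl compound. The five-membered ring is drawn with double bonds C2-C4 and C3-C6, joined by the single bond C4-C3. The four carbons C2, C4, C3 and C6 make up the diene, and C9 and S5 are the two atoms that add across its ends. Two bonds form, C2-C9 and C6-S5. C9-S5 drops to a single bond. C2-C4 and C3-C6 each drop to a single bond, and C4-C3 rises to a double bond. New in the product is a six-membered ring of C2, C9, S5, C6, C3 and C4, with the oxygen bridging C2 and C6. C9 now bears the methyl group, the benzene ring, C2 and S5, and S5 bears two carbons. The product has three stereocentres, at C9, C2 and C6. Electronic energies in the gas phase, barriers from the separated molecules; both levels on geometries from B3LYP-D3(BJ)/def2-SVP. From B3LYP-D3(BJ)/def2-SVP to ωB97M-V/def2-TZVP this step's barrier goes from 10.4 kcal/mol to 12.9 kcal/mol: by +2.5 kcal/mol. The median move among 148 steps of its class computed alike is +6.1 kcal/mol; eight of ten moves range from +3.9 kcal/mol to +7.2 kcal/mol: this step lies under the lower end of that span. The barrier at ωB97M-V/def2-TZVP of a next step computed alike is estimated by its barrier at B3LYP-D3(BJ)/def2-SVP with the class's median added, give or take 2.2 kcal/mol: in the class itself that held for eight of ten or more of the steps. Before anything is added, this step's two barriers stand 2.5 kcal/mol apart; the sum with the median is 16.5 kcal/mol, 3.6 kcal/mol the distance left: outside the allowance; for this one step adding the median widens the miss. This step is itself among the 148 steps counted.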